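Student: Can you walk me through this reaction, starting from the structures as drawn?

Tutor: Gladly, and we begin with the drawing itself: `C[N+:7](=[CH2:5])[N-:9]C(=O)C(F)(F)F.C[CH:4]=[CH2:2]>>C[N:7]1[CH2:5][C@H:4](C)[CH2:2][N:9]1C(=O)C(F)(F)F`. Two molecules stand on the left. In one, N7 carries a formal positive charge, a methyl group, a double bond to the methylene carbon C5 and a single bond to N9. N9 carries the formal negative charge, and next to it sits a carbonyl group bearing a trifluoromethyl group. In the other molecule, C4 and C2 are joined by a double bond; C4 carries a methyl group, and C2 is the methylene end.

The step drawn here, read from left to right, is a 1,3-dipolar cycloaddition of an azomethine imine to an alkene.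

Now compare the two sides. Read along the charged molecule: C5, N7 and N9 make a three-atom chain, and its two ends, C5 and N9, are the atoms that receive new bonds. Two bonds form: C5-C4 and N9-C2. C5-N7 drops to a single bond, and C4-C2 drops to a single bond. The methyl-bearing C4 ends up bonded to C5, and the methylene carbon C2 ends up bonded to N9. The product holds a five-membered ring, and both formal charges are gone from the right-hand side.

Two conventions serve us from here on. For the energies, unless the sentence names something else, read every energy as electronic energy at B3LYP-D3(BJ)/def2-SVP in the gas phase and every barrier as measured from the complex of the two partners. For the bonds, bond orders are Wiberg bond orders in the IAO basis.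

Look at C5-C4 and N9-C2 on the way up the path. Once 25% of the stretch of the path in which the bonds change lies behind, the electronic energy at B3LYP-D3(BJ)/def2-SVP in the gas phase has come to 6.0 kcal/mol above the complex of the two partners; C5-C4 measures 2.44 Å (bond order 0.18), N9-C2 measures 2.43 Å (0.15).

Where does the transition state lie? The transition state is reached at 40% of the stretch of the path in which the bonds change.

How high is the barrier there? The climb comes out as a 7.5 kcal/mol barrier at B3LYP-D3(BJ)/def2-SVP in the gas phase, in electronic energy, above the complex of the two partners. Beside it stands an 11.7 kcal/mol barrier at ωB97M-V/def2-TZVP//B3LYP-D3(BJ)/def2-SVP in the gas phase, in electronic energy, above the complex of the two partners.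

How far have the two new bonds come at that saddle point? The two forming bonds have made 30% of their change in bond order at the transition state, on average: by that measure (under 40% early, over 60% late) it is early; where it lies on the way, in per cent of the stretch, is another measure. Along the path the bonds change in one stage. The shape of this transition state is exo, with the methyl group on C4 as the reference group.

Beyond the saddle point, the atoms to watch are again C5, C4, N9 and C2. Once 97% of the stretch of the path in which the bonds change lies behind, the electronic energy at B3LYP-D3(BJ)/def2-SVP in the gas phase has come to 28.2 kcal/mol below the complex of the two partners; C5-C4 measures 1.57 Å (bond order 0.95), N9-C2 measures 1.67 Å (0.86).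

The path goes on beyond the point at 97% of that stretch: the energy there is still 13.0 kcal/mol above the minimum at the product end of the path. For the whole step the calculation gives a reaction energy of -41.2 kcal/mol at B3LYP-D3(BJ)/def2-SVP in the gas phase, in electronic energy, between the minima at the two ends of the path.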